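`Cc1co[c:4]([N:6]=[N+:8]=[N-:3])[n:5]1`

Question: what barrier does the ring closure drawn here have, where does this step stand among the steps of its class, and what allowance does that give for a next step of the class?

The azide group sits on C4, and the ring neighbours of C4 are the oxygen and N5, as the reaction shows: `Cc1co[c:4]([N:6]=[N+:8]=[N-:3])[n:5]1>>Cc1co[c:4]2[n:6][n:8][n:3][n:5]12`.

As drawn, from left to right, this step is an azide-tetrazole ring closure.

The reactant `Cc1co[c:4]([N:6]=[N+:8]=[N-:3])[n:5]1` is an oxazole, a five-membered ring of three carbons, one oxygen and one nitrogen, with an azide group on the ring carbon C4 that lies between the oxygen and the nitrogen N5. A methyl group stands on the other ring carbon bonded to N5, and the last ring carbon bears a hydrogen and is bonded to the oxygen. N5 bears no hydrogen and no substituent. In the azide chain, N6 is bonded to C4, the central N8 carries a formal positive charge, and the end atom N3 carries a formal negative charge and is bonded to N8 alone. Along the path from N5 through C4, N6 and N8, the atom N3 is four bonds away, so a bond between N3 and N5 closes a ring of five atoms. N5-N3 is the one new bond, and no bond breaks as drawn. C4-N6 rises to a double bond, and C4-N5 and N6-N8 each drop to a single bond. N8-N3 is drawn as a double bond in the reactant.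

The product `Cc1co[c:4]2[n:6][n:8][n:3][n:5]12` holds a new tetrazole ring fused to the oxazole ring along C4-N5; N5 now bears three ring bonds, and the product carries no formal charge.

The geometries come from B3LYP-D3(BJ)/def2-SVP; the barriers, electronic energies in the gas phase, count from the reactant at its lowest located minimum.

The barrier of this step: 29.5 kcal/mol at B3LYP/def2-SVP; 28.8 kcal/mol at B3LYP-D3(BJ)/def2-SVP; the move, -0.7 kcal/mol.

Its class, 355 steps computed alike, has a median of -0.6 kcal/mol for that change, with eight of ten from -1.0 kcal/mol to -0.5 kcal/mol: this step lies inside that span.

Add the class's median to a barrier at B3LYP/def2-SVP: in eight of ten or more of these steps the sum lay within 0.4 kcal/mol of the barrier at B3LYP-D3(BJ)/def2-SVP; on a next step of the class allow for as much.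

On this step itself 29.5 kcal/mol with the median added gives 28.9 kcal/mol, 0.1 kcal/mol from the 28.8 kcal/mol at B3LYP-D3(BJ)/def2-SVP: within that allowance.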